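The first thought on seeing the structures goes to what is joined to what in `[cH:11]1[cH:7][n:1][n:2][cH:8][n:6]1.CN(C)[CH:9]=[CH2:10]>>CN(C)[C@@H:9]1[C@@H:8]2[N:2]=[N:1][C@@H:7]([CH:11]=[N:6]2)[CH2:10]1`. The step drawn here, read from left to right, is a Diels-Alder reaction of an azine with an alkene. Partner A is `[cH:11]1[cH:7][n:1][n:2][cH:8][n:6]1`, which bears N1, N2, N6, C7, C8 and C11, and partner B is `[CH2:10]=[CH:9]N(C)C`, which bears C9 and C10. Partner A is a six-membered ring with three nitrogens. In it, C7 is bonded to N1 and C11, and C8 is bonded to N2 and N6. In partner B, C9 bears the dimethylamino group and C10 is the bare methylene end. Two bonds form, C7-C10 and C8-C9. The drawn product has three two-atom bridges between C7 and C8: N1 and N2, C11 and N6, and C9 and C10.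

The forecaster reasoned that partner A would be the acceptor, with three ring nitrogens pulling electron density out of its pi system. It reasoned that the dimethylamino group would push density onto C10 and that C10 would reach for a ring carbon as the most nucleophilic atom. C9 should carry the positive end of that polarisation and should close its bond to C8 only later. A lopsided transition state was expected from partners so strongly polarised. The forecaster expected C7-C10 to be the shorter of the two forming bonds at that point. It expected C8-C9 to stay long, since C9 should develop cationic character that the nitrogen lone pair would stabilise. The forecaster reasoned that stabilisation by charge transfer would be large and that partner A would be a good acceptor. Against that, it expected a cost from partly disrupting the ring. From these two effects the forecaster inferred a figure for the barrier above the complex. The forecaster expected the ring to stay largely intact and the transition state to lie early on the path.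

The calculation can be followed from the geometry of the saddle point. The optimised structure has C7-C10 at 1.86 Å at the transition state. The forecast of 2.15 Å for C7-C10 is 0.29 Å longer than the calculated value. The other new bond stands as C8-C9 at 2.63 Å. The forecast of 2.65 Å for C8-C9 is 0.02 Å longer than the calculated value and counts as a hit. The finished bonds come to C7-C10 at 1.55 Å at the product end of the path and C8-C9 at 1.60 Å.

The electronic structure comes next, and bond orders are Wiberg bond orders in the IAO basis and charges are IAO charges, at B3LYP-D3(BJ)/def2-SVP. The two forming bonds appear as C7-C10 with a bond order of 0.60 at the transition state and C8-C9 with a bond order of 0.16. Inside the ring the computed structure has N1-N2 with a bond order of 1.54 and C11-N6 with a bond order of 1.62. At C7 the ring bonds are C7-N1 with a bond order of 1.16 and C11-C7 with a bond order of 1.12. At C8 they are N2-C8 with a bond order of 1.33 and C8-N6 with a bond order of 1.29. The old alkene bond stands as C10-C9 with a bond order of 1.30.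

How far has each new bond come? C7-C10 has covered 62% of the way to its product bond order, and C8-C9 has covered 18% of the way to its product bond order. The two forming bonds have made 40% of their change in bond order on average. The blind forecast that the transition state would be early does not hold: this is a central transition state. Along the path the bonds change in one stage, and along the path C7-C10 changes before C8-C9.

The next question concerns the electrons. Partner B has given up 0.35 e of charge at the transition state, and partner A has taken up 0.35 e of charge at the transition state. On C10 the calculation has -0.43 e on C10 at the reactant end of the path and -0.32 e on C10 at the transition state. On C8 the values are 0.10 e on C8 at the reactant end of the path and -0.01 e on C8 at the transition state. The frontier orbitals offer one further comparison. The gap from the HOMO of partner A to the LUMO of partner B at B3LYP-D3(BJ)/def2-SVP, 7.7 eV, is larger than the gap from the HOMO of partner B to the LUMO of partner A at B3LYP-D3(BJ)/def2-SVP, 3.0 eV.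

What remains is the cost of the step. For the energies, unless something else is named, an energy here is an electronic energy at ωB97M-V/def2-TZVP on geometries from B3LYP-D3(BJ)/def2-SVP in the gas phase, and a barrier is counted from the complex of the two partners. The electronic distortion energy of partner A at B3LYP-D3(BJ)/def2-SVP in the gas phase, 25.9 kcal/mol, is larger than that of partner B, 10.8 kcal/mol. Against this stands an electronic interaction energy of -24.2 kcal/mol between the two distorted partners at the transition state at B3LYP-D3(BJ)/def2-SVP in the gas phase. The energy balance of the step is a reaction energy in electronic energy between the minima at the two ends of the path at ωB97M-V/def2-TZVP//B3LYP-D3(BJ)/def2-SVP in the gas phase that comes to -7.4 kcal/mol. One climb comes out as a 12.4 kcal/mol barrier in electronic energy above the separated molecules at B3LYP-D3(BJ)/def2-SVP in the gas phase. The other climb comes out as a 24.5 kcal/mol barrier in electronic energy above the complex of the two partners at ωB97M-V/def2-TZVP//B3LYP-D3(BJ)/def2-SVP in the gas phase. The blind forecast of 17.0 kcal/mol for the barrier in electronic energy above the complex of the two partners at ωB97M-V/def2-TZVP//B3LYP-D3(BJ)/def2-SVP in the gas phase lies 7.5 kcal/mol under the calculated value.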